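`O=c1o[cH:9][cH:3][c:2](-c2ccccc2)[cH:8]1.[CH:7]#[CH:4]>>O=C1O[C@@H:9]2[CH:3]=[C:2](c3ccccc3)[C@H:8]1[CH:7]=[CH:4]2`

`O=c1o[cH:9][cH:3][c:2](-c2ccccc2)[cH:8]1.OC[C:7]#[CH:4]>>O=C1O[C@H:9]2[CH:3]=[C:2](c3ccccc3)[C@@H:8]1[C:7](CO)=[CH:4]2`

One class holds both reactions shown: taken from left to right as drawn, either one is a Diels-Alder reaction of a 2-pyrone with an alkyne.

The hydrogen member and the hydroxymethyl member differ at one position: C7 carries a hydrogen atom in the hydrogen member and a hydroxymethyl group in the hydroxymethyl member. The left-hand side of each reaction holds two molecules: the alkyne C7-C4 and the pyrone, a six-membered ring of the ring oxygen, the carbonyl carbon, C8, C2, C3 and C9, with a phenyl group on C2. The right-hand side holds one bicyclic molecule, whose bridgeheads C8 and C9 are linked by three bridges: C2 and C3; C7 and C4; the carbonyl carbon and the ring oxygen. Two bonds form, C8-C7 and C9-C4, and none breaks. C8-C2 and C3-C9 each drop to a single bond, C2-C3 rises to a double bond, and C7-C4, triple on the left-hand side, is double on the right-hand side. The group that varies sits on an atom whose bonds change. On the left-hand side, C7 is an alkyne carbon bound to C4 and to that group. On the right-hand side, C7 is a ring carbon, double-bonded to C4 and bound to C8, and it still bears the group. In the hydroxymethyl member, the methylene carbon separates the hydroxyl oxygen from C7.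

Two reaction energies within 1.0 kcal/mol of each other are too close to call; otherwise the more negative one is named as the lower; at neither level is a structure relaxed again: reactants and products stand as optimised at B3LYP-D3(BJ)/def2-SVP; gas phase and electronic energy are common to the four reaction energies; either member's reaction energy is a difference between the separate, relaxed molecules of the two sides: right-hand side less left-hand side.

At B3LYP-D3(BJ)/def2-SVP the hydrogen member shows a reaction energy of -39.1 kcal/mol, the hydroxymethyl member one of -42.6 kcal/mol; the difference comes to 3.5 kcal/mol, and the lower value belongs to the hydroxymethyl member.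

Taken at ωB97M-V/def2-TZVP, the reaction energy is -40.1 kcal/mol in the hydrogen member's case and -42.6 kcal/mol in the hydroxymethyl member's, so that the hydroxymethyl member lies 2.5 kcal/mol lower.

The difference, the hydroxymethyl member's reaction energy less the hydrogen member's, is what a formal exchange would cost or give: the hydroxymethyl member's reaction forwards together with the hydrogen member's backwards.

From B3LYP-D3(BJ)/def2-SVP to ωB97M-V/def2-TZVP, -1.0 kcal/mol is the shift of the hydrogen member's reaction energy and 0.0 kcal/mol that of the hydroxymethyl member's; with its sign, the difference is -3.5 kcal/mol before and -2.5 kcal/mol after the change, 1.0 kcal/mol apart.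

For 533 pairs from 315 reactions of the class, 0.4 kcal/mol is the median size of a difference's change, 1.9 kcal/mol that of a reaction energy's shift; in eight pairs out of ten the change is 0.9 kcal/mol or less; of 414 pairs with a lower member at B3LYP-D3(BJ)/def2-SVP, that member is still the lower at ωB97M-V/def2-TZVP in 391, the other one in none, and the call is too close in 23; this pair was itself counted.

If a further pair from the class is to be judged, the difference at ωB97M-V/def2-TZVP can be put equal to the one at B3LYP-D3(BJ)/def2-SVP, a rule that is off by 0.9 kcal/mol or less eight times out of ten; the ranking is kept in 391 of 414 ranked pairs; one reaction energy alone shifts by 1.9 kcal/mol in the median, at least double the 0.4 kcal/mol of a difference; the counts compare one setting with the other and give no verdict on either level.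

Carried over unchanged, this pair's difference would be off by 1.0 kcal/mol, outside the 0.9 kcal/mol allowed; and the hydroxymethyl member keeps the lower reaction energy from B3LYP-D3(BJ)/def2-SVP to ωB97M-V/def2-TZVP.

How often such an estimate holds was counted on some computed cases of the class; for further cases it may hold less often.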